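Step to work through: `Fc1ccc([N:7]=[N+:2]=[N-:1])cc1.CCS(=O)(=O)[C:6]#[N:8]>>CCS(=O)(=O)[c:6]1[n:7](-c2ccc(F)cc2)[n:2][n:1][n:8]1`. N7 is the azide nitrogen that carries a para-fluorophenyl ring, N2 is the central nitrogen and N1 the terminal one. C6 is the cyano carbon and carries the ethylsulfonyl group, and N8 is the cyano nitrogen. Two bonds form, N7-C6 and N1-N8. The product holds a five-membered ring. The step drawn here, read from left to right, is a 1,3-dipolar cycloaddition of an organic azide to a cyano group.

Open questions for my later self: how high is the barrier of this step, and what does "the barrier" mean when one saddle point can be quoted several ways? Which kind of energy is meant, and where does the count start?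

Convention for these notes: here the level is ωB97M-V/def2-TZVP//B3LYP-D3(BJ)/def2-SVP in the gas phase, energies are told in electronic energy and a barrier is measured from the separated molecules, save where something else is named. The saddle point of the bare electronic surface stands at a barrier that comes to 17.0 kcal/mol above the separated molecules, in electronic energy at ωB97M-V/def2-TZVP//B3LYP-D3(BJ)/def2-SVP in the gas phase.

Now walk through the kinds of energy. Zero-point energy comes in next, and the barrier, counted from the separated molecules, moves by 0.8 kcal/mol when electronic energy with zero-point energy takes the place of electronic energy at B3LYP-D3(BJ)/def2-SVP in the gas phase: the two values count as about the same. Then enthalpy: the barrier, counted from the separated molecules, moves by 0.4 kcal/mol when enthalpy takes the place of electronic energy at B3LYP-D3(BJ)/def2-SVP in the gas phase: the two values count as about the same. Free energy is the next kind, and the calculation gives a barrier that comes to 30.9 kcal/mol above the separated molecules, in free energy (harmonic, 1 atm) at ωB97M-V/def2-TZVP//B3LYP-D3(BJ)/def2-SVP in the gas phase. With the low modes treated after Grimme, the saddle point stands at a barrier that comes to 32.1 kcal/mol above the separated molecules, in free energy (low modes after Grimme, 1 atm) at ωB97M-V/def2-TZVP//B3LYP-D3(BJ)/def2-SVP in the gas phase.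

A standard state names the concentration or pressure at which each dissolved species is taken to stand when its free energy is quoted. On the molar standard state, the harmonic treatment yields a barrier that comes to 29.0 kcal/mol above the separated molecules, in free energy (harmonic, 1 M) at ωB97M-V/def2-TZVP//B3LYP-D3(BJ)/def2-SVP in the gas phase. The low-mode treatment on that same state yields a barrier that comes to 30.2 kcal/mol above the separated molecules, in free energy (low modes after Grimme, 1 M) at ωB97M-V/def2-TZVP//B3LYP-D3(BJ)/def2-SVP in the gas phase.

Next, the starting point of the count. The two partners also form a complex, the minimum at the reactant end of the path. The step then has a barrier that comes to 21.9 kcal/mol above the complex of the two partners, in electronic energy at ωB97M-V/def2-TZVP//B3LYP-D3(BJ)/def2-SVP in the gas phase. The free-energy version on the molar state comes out as a barrier that comes to 24.7 kcal/mol above the complex of the two partners, in free energy (harmonic, 1 M) at ωB97M-V/def2-TZVP//B3LYP-D3(BJ)/def2-SVP in the gas phase.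

How far apart do the two zeros lie? For the geometry level, counted from the complex of the two partners the barrier in electronic energy at B3LYP-D3(BJ)/def2-SVP in the gas phase is 8.6 kcal/mol higher than counted from the separated molecules. The depth of the complex is no sharp number here: in a double-zeta basis close partners borrow each other's basis functions, and that lowers both the complex and the transition state by a few kcal/mol against the separated molecules.

Where does the step lead?

The step has a reaction energy of -30.5 kcal/mol between the minima at the two ends of the path, in electronic energy at B3LYP-D3(BJ)/def2-SVP in the gas phase. The path shows a reaction energy of -33.0 kcal/mol between the minima at the two ends of the path, in electronic energy at ωB97M-V/def2-TZVP//B3LYP-D3(BJ)/def2-SVP in the gas phase.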